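`O=c1o[cH:5][cH:1][cH:4][cH:9]1.C1CC1[CH:7]=[CH2:8]>>O=C1O[C@@H:5]2[CH:1]=[CH:4][C@H:9]1[C@@H:7](C1CC1)[CH2:8]2` and `O=c1o[cH:5][cH:1][cH:4][cH:9]1.N#CC[CH:7]=[CH2:8]>>N#CC[C@H:7]1[C@@H:9]2C(=O)O[C@@H:5]([CH:1]=[CH:4]2)[CH2:8]1`

Taken from left to right as drawn, the one reaction is a Diels-Alder reaction of a 2-pyrone with an alkene and so is the other.

One change between the two structures: the group on C7 is a cyclopropyl ring in the cyclopropyl member and a cyanomethyl group in the cyanomethyl member. Left-hand side of each member: two separate molecules. One is the pyrone, with C5, C1, C4 and C9 in a row between the ring oxygen and the carbonyl carbon. The other is an alkene with the double bond C7-C8, C8 being its methylene end. Right-hand side: one bridged bicyclic molecule. New on that side are the bonds C9-C7 and C5-C8. No bond of the left-hand side is gone outright. C7-C8, C1-C5 and C9-C4 each drop to a single bond, and C4-C1 rises to a double bond. The group stands on C7 on both sides, directly on an atom whose bonds change. In the cyclopropyl member a ring carbon is bound to C7; in the cyanomethyl member a methylene carbon is, with the cyano group one atom further off. On the right-hand side C7 is bonded to C9 and C8, so the group is next to both of those atoms, and C5 is further off.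

For both members the reaction energy is taken between the separate, relaxed molecules of the two sides, right-hand side less left-hand side; only the level changes; the reaction energies stay electronic and in the gas phase; at neither level is a structure relaxed again: reactants and products stand as optimised at B3LYP-D3(BJ)/def2-SVP; a difference of 1.0 kcal/mol or less is too close to call; above that, the lower reaction energy is the more negative or less positive one. At B3LYP/def2-SVP, -16.8 kcal/mol is computed as the reaction energy of the cyclopropyl member, -18.1 kcal/mol as that of the cyanomethyl member; the cyanomethyl member's reaction energy is the lower of the two, by 1.3 kcal/mol. The reaction energies at B3LYP-D3(BJ)/def2-SVP are -25.6 kcal/mol (the cyclopropyl member) and -26.7 kcal/mol (the cyanomethyl member): a difference of 1.1 kcal/mol, and the cyanomethyl member lies lower. The difference, the cyanomethyl member's reaction energy less the cyclopropyl member's, is what a formal exchange would cost or give: the cyanomethyl member's reaction forwards together with the cyclopropyl member's backwards. On going from B3LYP/def2-SVP to B3LYP-D3(BJ)/def2-SVP the reaction energy of the cyclopropyl member shifts by -8.8 kcal/mol, the one of the cyanomethyl member by -8.6 kcal/mol; the difference between the two changes by 0.2 kcal/mol, from -1.3 kcal/mol to -1.1 kcal/mol. For 178 pairs from 125 reactions of the class, 0.7 kcal/mol is the median size of a difference's change, 9.7 kcal/mol that of a reaction energy's shift; in eight pairs out of ten the change is 1.2 kcal/mol or less; of 131 pairs with a lower member at B3LYP/def2-SVP, that member is still the lower at B3LYP-D3(BJ)/def2-SVP in 112, the other one in none, and the call is too close in 19; this pair was itself counted. For a pair of the class that was not counted, the difference at B3LYP-D3(BJ)/def2-SVP can be put equal to the one at B3LYP/def2-SVP, a rule that is off by 1.2 kcal/mol or less eight times out of ten; in 112 of the 131 ranked pairs the lower member stays the same; single reaction energies are shifted at least twice as much, 9.7 kcal/mol against 0.7 kcal/mol in the median; the counts compare one setting with the other and give no verdict on either level. For this pair the rule is off by 0.2 kcal/mol, a miss within the 1.2 kcal/mol that covers eight pairs in ten; the ranking is the same both times: the cyanomethyl member lies lower at B3LYP/def2-SVP and at B3LYP-D3(BJ)/def2-SVP.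

How often such an estimate holds was counted on some computed cases of the class; for further cases it may hold less often.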